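Begin at the reactant end of the path, before any bond has started to change. What do you have in front of you? Two separate molecules, and the whole change is drawn as `C=C[N:8]=[N+:2]=[N-:1].CC[C:3](C)=[CH2:9]>>C=C[N:8]1[N:2]=[N:1][C@:3](C)(CC)[CH2:9]1`. As drawn, from left to right, this step is a 1,3-dipolar cycloaddition of an azide to an alkene.

Take the azide, `C=C[N:8]=[N+:2]=[N-:1]`. Its three nitrogens form a chain. N8 is the end of the chain joined to carbon, and what it carries is a vinyl group, so a carbon-carbon double bond stands right next to this reacting atom. N2 stands in the middle with a formal plus charge. N1 is the open end, with a formal minus charge and no substituent of any kind.

Now the alkene, `CC[C:3](C)=[CH2:9]`. Its double bond runs between C9 and C3. What sits on those two carbons? C9 is a methylene end with two hydrogens. C3 carries no hydrogen: it bears a methyl group and an ethyl group.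

Which bonds change? Look at the product, `C=C[N:8]1[N:2]=[N:1][C@:3](C)(CC)[CH2:9]1`, and you can read them off. Two new bonds appear: N8-C9 forms, and N1-C3 forms. Notice the pairing. The nitrogen with the vinyl group is joined to the methylene end, and the open end of the azide is joined to the carbon with the methyl and ethyl groups. Nothing breaks outright. C9-C3 drops to a single bond, and N8-N2 drops to a single bond. N2 and N1 are joined by a double bond in the azide as drawn, and by a double bond in the product as drawn. The product carries no formal charges.

Where have the groups ended up? Walk round the product from N8 to N2, N1, C3, C9 and back to N8, and you have closed a ring. The vinyl group still sits on N8, and its double bond is drawn unchanged. N8 now has three neighbours: the vinyl carbon, N2 and C9. C3 has four: N1, C9, the methyl group and the ethyl group, and it is drawn as a stereocentre in one configuration. C9 still has its two hydrogens and stands between N8 and C3.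

And between the two ends of the path? At the saddle point the reacting atoms N8, N2, N1, C3 and C9 form a ring of five atoms.

Counted from the complex of the two partners, the energies are electronic, at B3LYP-D3(BJ)/def2-SVP in the gas phase; how far a bond has come is measured by the share made of its change in Wiberg bond order from end to end of the path. The barrier comes to 19.5 kcal/mol, the reaction energy to -23.6 kcal/mol. The saddle point has N8-C9 at 2.17 Å (bond order 0.32) and N1-C3 at 2.15 Å (bond order 0.34). At the saddle point the two forming bonds have come 34% of their way on the mean; its class, 434 steps computed alike, has a median of 35%, with eight of ten from 26% to 39%: this step lies inside that span. These steps split at their median reaction energy, -21.0 kcal/mol: the more downhill half has its saddle points at a median of 34%, the other half at 37%: in this class the bonds have come less far at the saddle points of the more downhill steps; this step is of the more downhill half. Beside two other classes computed alike, from the most downhill on, each with its median reaction energy and the median of how far the bonds have come at its saddle points: a 1,3-dipolar cycloaddition of a nitrile ylide to an alkene, 166 steps: -61.9 kcal/mol, 23%; this step's class, 434 steps: -21.0 kcal/mol, 35%; a cheletropic loss of sulfur dioxide from a 3-sulfolene to a diene, 408 steps: +1.1 kcal/mol, 54%. In this step's class the bonds have come within 9 points of the class's median in eight of ten or more of the steps: so much to allow for on a next step of the class; less far the more downhill that next step is. At the more reliable ωB97M-V/def2-TZVP the median reaction energy for the 1,3-dipolar cycloaddition of a nitrile ylide to an alkene would be about -70 kcal/mol in place of -61.9 kcal/mol. At ωB97M-V/def2-TZVP the median reaction energy for the cheletropic loss of sulfur dioxide from a 3-sulfolene to a diene would be about +14 kcal/mol in place of +1.1 kcal/mol.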